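The question: how high is the barrier of the step `CC[C@@:1]1([Cl:3])[N:4]=[N:5]1>>CC[C:1][Cl:3].[N:4]#[N:5]` at each of three levels of theory, and what is the shift between those levels?

C1-N4 and C1-N5 are the two bonds that break, and no new bond is drawn on the right-hand side. N4-N5 is drawn double on the left and triple on the right. The left-hand species is a three-membered ring. Its carbon, C1, bears chlorine and an ethyl group, and both stay on C1 in the product, which keeps only these two substituents. The two nitrogen atoms leave as one molecule, `N#N`. As drawn, from left to right, this step is a loss of dinitrogen from a diazirine to a carbene.

How much energy does it take to reach the saddle point between these structures? What is the energy of the right-hand side against the left? And what becomes of these two numbers when the level changes while the structures stay as they are?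

The saddle point and the minima on both sides were optimised at B3LYP-D3(BJ)/def2-SVP, and each further level in this answer is a single point on those geometries. The level is B3LYP-D3(BJ)/def2-SVP in the gas phase and the energies are given in electronic energy, unless something else is named; a barrier is counted from the reactant at its lowest located minimum.

Start with the level of the geometries. The climb from `CCC1(Cl)N=N1` to the saddle point comes out as a barrier in electronic energy above the reactant at its lowest located minimum at B3LYP-D3(BJ)/def2-SVP in the gas phase that comes to 34.2 kcal/mol. Between the two sides of the step, the calculation has a 14.6 kcal/mol reaction energy in electronic energy between the separate, relaxed molecules of the two sides at B3LYP-D3(BJ)/def2-SVP in the gas phase.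

The next single point uses M06-2X/6-311+G(d,p). On the optimised structures it yields a barrier in electronic energy above the reactant at its lowest located minimum at M06-2X/6-311+G(d,p)//B3LYP-D3(BJ)/def2-SVP in the gas phase that comes to 38.8 kcal/mol. Going from B3LYP-D3(BJ)/def2-SVP to M06-2X/6-311+G(d,p)//B3LYP-D3(BJ)/def2-SVP, in electronic energy in the gas phase, raises the barrier, counted from the reactant at its lowest located minimum, by 4.6 kcal/mol. For the two sides of the step, this single point has a 13.2 kcal/mol reaction energy in electronic energy between the separate, relaxed molecules of the two sides at M06-2X/6-311+G(d,p)//B3LYP-D3(BJ)/def2-SVP in the gas phase.

The remaining single point uses PBE0-D3(BJ)/def2-TZVP. Here the calculation arrives at a barrier in electronic energy above the reactant at its lowest located minimum at PBE0-D3(BJ)/def2-TZVP//B3LYP-D3(BJ)/def2-SVP in the gas phase that comes to 36.0 kcal/mol. Going from B3LYP-D3(BJ)/def2-SVP to PBE0-D3(BJ)/def2-TZVP//B3LYP-D3(BJ)/def2-SVP, in electronic energy in the gas phase, raises the barrier, counted from the reactant at its lowest located minimum, by 1.8 kcal/mol. The two sides of the step are then separated by a 16.8 kcal/mol reaction energy in electronic energy between the separate, relaxed molecules of the two sides at PBE0-D3(BJ)/def2-TZVP//B3LYP-D3(BJ)/def2-SVP in the gas phase.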